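How high is the barrier of `F/[CH:8]=[CH:4]/[CH:2]=[CH2:3].Fc1ccc(C[CH:6]=[O:5])cc1>>Fc1ccc(C[C@H:6]2[CH2:3][CH:2]=[CH:4][C@@H:8](F)[O:5]2)cc1`, and how much does that number depend on the level of theory?

Let us begin with the bonds. C3-C6 forms, joining the methylene end of the diene to the aldehyde carbon, and C8-O5 forms, joining the fluorine-bearing carbon to the aldehyde oxygen. Those two are the new bonds. In the same step, C6-O5 drops to a single bond, C3-C2 drops to a single bond, C4-C8 drops to a single bond, and C2-C4 rises to a double bond. In the drawn product, C6, C3, C2, C4, C8 and O5 stand in a six-membered ring, with the fluorine on C8 and the fluorobenzyl group on C6.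

As drawn, from left to right, this step is a hetero-Diels-Alder reaction of a diene with a heterodienophile.

The calculation locates the saddle point at B3LYP-D3(BJ)/def2-SVP, and there the reacting atoms form a ring of six atoms, in the endo shape. The minima on both sides were optimised at that level too, and every other level is a single point on those geometries.

Two questions stay open. How far does the barrier at each other level lie from the barrier at the geometry's own level? And how high is the barrier at each level? Let us take them in that order.

Before any number, note that energies are given in electronic energy at B3LYP-D3(BJ)/def2-SVP in the gas phase and a barrier is counted from the separated molecules, unless something else is named.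

Two of the other levels carry the same leading name as the geometry's own level, and they come first. In electronic energy in the gas phase, the change from B3LYP-D3(BJ)/def2-SVP to B3LYP/6-31G(d)//B3LYP-D3(BJ)/def2-SVP raises the barrier, counted from the separated molecules, by 10.7 kcal/mol. Next, in electronic energy in the gas phase, the change from B3LYP-D3(BJ)/def2-SVP to B3LYP-D3(BJ)/def2-TZVP//B3LYP-D3(BJ)/def2-SVP raises the barrier, counted from the separated molecules, by 5.1 kcal/mol. Two levels with other names remain. For the first of them, in electronic energy in the gas phase, the change from B3LYP-D3(BJ)/def2-SVP to PBE0-D3(BJ)/def2-SVP//B3LYP-D3(BJ)/def2-SVP lowers the barrier, counted from the separated molecules, by 1.9 kcal/mol. For the second, in electronic energy in the gas phase, the change from B3LYP-D3(BJ)/def2-SVP to ωB97M-V/def2-TZVP//B3LYP-D3(BJ)/def2-SVP raises the barrier, counted from the separated molecules, by 6.5 kcal/mol.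

The barriers themselves come next. On the geometries optimised at B3LYP-D3(BJ)/def2-SVP, the saddle point's and those of the minima on both sides, the barrier in electronic energy above the separated molecules in the gas phase comes to 13.9 kcal/mol at B3LYP-D3(BJ)/def2-SVP, 24.6 kcal/mol at B3LYP/6-31G(d), 19.0 kcal/mol at B3LYP-D3(BJ)/def2-TZVP, 12.0 kcal/mol at PBE0-D3(BJ)/def2-SVP and 20.4 kcal/mol at ωB97M-V/def2-TZVP.

Now the reaction energies, with the geometry's own level in front and the others in the same order. The calculation gives a -35.5 kcal/mol reaction energy at B3LYP-D3(BJ)/def2-SVP in the gas phase, in electronic energy, between the separate, relaxed molecules of the two sides. The two levels with the shared leading name give a -28.5 kcal/mol reaction energy at B3LYP/6-31G(d)//B3LYP-D3(BJ)/def2-SVP in the gas phase, in electronic energy, between the separate, relaxed molecules of the two sides and a -27.0 kcal/mol reaction energy at B3LYP-D3(BJ)/def2-TZVP//B3LYP-D3(BJ)/def2-SVP in the gas phase, in electronic energy, between the separate, relaxed molecules of the two sides. The two levels with other names give a -43.4 kcal/mol reaction energy at PBE0-D3(BJ)/def2-SVP//B3LYP-D3(BJ)/def2-SVP in the gas phase, in electronic energy, between the separate, relaxed molecules of the two sides and a -35.3 kcal/mol reaction energy at ωB97M-V/def2-TZVP//B3LYP-D3(BJ)/def2-SVP in the gas phase, in electronic energy, between the separate, relaxed molecules of the two sides.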